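Notes on a pair: the isopropyl member, `CC(C)[C:3](=[CH2:6])[CH2:5][S@@:7](C)=[O:1]>>CC(C)[C:3]([CH2:6][O:1][S:7]C)=[CH2:5]`, and the formyl member, `C[S@:7]([CH2:5][C:3](C=O)=[CH2:6])=[O:1]>>C[S:7][O:1][CH2:6][C:3](C=O)=[CH2:5]`. As drawn, from left to right, either reaction is a [2,3]-sigmatropic rearrangement of an allylic sulfoxide or selenoxide (the Mislow-Evans type).

Same in both members: sulfur S7 carries a methyl group and the oxygen O1, and it is attached to the methylene carbon C5. C5 is bonded to C3, and C3 is double-bonded to the terminal methylene carbon C6. The same changes run in both: the new bond C6-O1 forms and C5-S7 breaks. C3-C5 rises to a double bond, C6-C3 drops to a single bond and S7-O1 drops to a single bond. The one group that differs sits on C3: an isopropyl group in the isopropyl member, a formyl group in the formyl member. C3 itself forms and breaks no bond; it stands next to C5 and C6, the carbons where bonds break and form. Each product has a terminal methylene at C5, and its chain runs from C3 through C6 to O1, then to S7, which keeps its methyl group. The varied group stays on C3.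

Every barrier below is an electronic energy at B3LYP-D3(BJ)/def2-SVP; both members' barriers are counted from the reactant at its lowest located minimum; each structure is the one optimised in the gas phase, with the solvent model added by a single-point calculation; no lower barrier is named where the two lie within 1.0 kcal/mol. The isopropyl member comes to a barrier of 13.7 kcal/mol in the gas phase, the formyl member to one of 13.2 kcal/mol: the two lie 0.5 kcal/mol apart, too close to call. In a conductor-like polarizable continuum model of acetonitrile the barrier is 16.9 kcal/mol for the isopropyl member and 15.0 kcal/mol for the formyl member, a gap of 1.9 kcal/mol with the formyl member as the lower. Going from the gas phase to the conductor-like model of acetonitrile, the barrier of the isopropyl member moves by +3.2 kcal/mol, that of the formyl member by +1.8 kcal/mol: the gap (the formyl member's barrier less the isopropyl member's) goes from -0.5 kcal/mol to -1.9 kcal/mol and so moves by 1.4 kcal/mol. Taking the counted pairs of the class together, 156 pairs of 125 reactions, a gap moves by 0.5 kcal/mol in the median where a barrier moves by 2.8 kcal/mol (sizes alone), and by 1.2 kcal/mol or less in eight pairs of ten; the order that is called in the gas phase, in 86 pairs, stands in the conductor-like model of acetonitrile in 73, is turned round in none and is too close to call in 13; the count takes in this pair too. For a further pair of this class, the gap in the conductor-like model of acetonitrile is estimated as the gap in the gas phase, plus or minus 1.2 kcal/mol in eight cases of ten; a barrier by itself moves by 2.8 kcal/mol in the median, at least twice as far as a gap (0.5 kcal/mol); these numbers leave aside how near the continuum model comes to the truth. This pair's own move of the gap, 1.4 kcal/mol, lies beyond the 1.2 kcal/mol that covers eight cases of ten; in the gas phase the two are too close to call; in the conductor-like model of acetonitrile the formyl member has the lower barrier.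

How often such an estimate holds was counted on some computed cases of the class; for further cases it may hold less often.

The def2-SVP basis is too small for the bonds of oxidised sulfur. Outside that comparison, on the same geometries, the more reliable ωB97M-V/def2-TZVP gives gas-phase barriers of 28.2 kcal/mol for the isopropyl member and 24.2 kcal/mol for the formyl member. By those values the formyl member has the lower barrier.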